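Look first at what sits on the reacting atoms. Here are the two partners, `c1ccc([C:3]#[N+:8][CH2-:5])cc1` and `c1coc(C[C:7]#[CH:4])n1`. In the first, C3 carries a phenyl group and is triple-bonded to N8, and N8 is joined to C5, a bare methylene end with nothing on it but hydrogens. In the second, the alkyne, C4 bears a single hydrogen, while C7 bears a methylene group that leads on to an oxazole ring. So each partner has one substituted end and one unsubstituted end.

How can two such partners fit together? In two ways, and each way forms two bonds and closes a five-membered ring. On the substituted carbon at unsubstituted carbon path, C3 bonds to C4 and C5 bonds to C7: `c1ccc([C:3]#[N+:8][CH2-:5])cc1.c1coc(C[C:7]#[CH:4])n1>>c1ccc([C:3]2=[N:8][CH2:5][C:7](Cc3ncco3)=[CH:4]2)cc1`. On the substituted carbon at substituted carbon path, the pairing is crossed, with C3 bonding to C7 and C5 to C4: `c1ccc([C:3]#[N+:8][CH2-:5])cc1.c1coc(C[C:7]#[CH:4])n1>>c1ccc([C:3]2=[N:8][CH2:5][CH:4]=[C:7]2Cc2ncco2)cc1`. What differs in the products? In `[CH:4]1=[C:7](Cc2ncco2)[CH2:5][N:8]=[C:3]1c1ccccc1` the phenyl group on C3 and the oxazolylmethyl group on C7 have C4 between them. In `[CH:4]1=[C:7](Cc2ncco2)[C:3](c2ccccc2)=[N:8][CH2:5]1` the same two groups stand on neighbouring ring carbons, C3 and C7. In both products the triple bonds C4-C7 and C3-N8 have become double bonds.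

Which pairing should have the lower barrier? You can hear how a forecaster would argue from the drawings. The forecaster reasoned that the methylene group would insulate the oxazole from the alkyne. It reasoned that the phenyl-bearing C3 would form the better-developing bond. It thought that C4 would be the more reactive and more open alkyne carbon. Two large groups on neighbouring ring carbons should repel each other, and that repulsion should raise the barrier of the crossed pairing. The forecaster expected that the path joining C3 to C4 and C5 to C7 would have the lower barrier, and it guessed a size for the gap.

Unless something else is named, an energy here is an electronic energy at ωB97M-V/def2-TZVP on geometries from B3LYP-D3(BJ)/def2-SVP in the gas phase and a barrier is counted from the separated molecules. The blind forecast that the substituted carbon at unsubstituted carbon path would have the lower barrier does not hold: the barrier in electronic energy above the separated molecules at ωB97M-V/def2-TZVP//B3LYP-D3(BJ)/def2-SVP in the gas phase on the substituted carbon at substituted carbon path, 5.4 kcal/mol, is lower than that on the substituted carbon at unsubstituted carbon path, 7.6 kcal/mol. As for the size of the separation, the blind forecast of 2.5 kcal/mol for the gap by which the substituted carbon at unsubstituted carbon path would lie below the other, both barriers taken in electronic energy above the separated molecules at ωB97M-V/def2-TZVP//B3LYP-D3(BJ)/def2-SVP in the gas phase, came out 4.7 kcal/mol too large.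

What do the transition states look like? One convention first: by bond order is meant the Wiberg bond order in the IAO basis, by charge the IAO charge, at B3LYP-D3(BJ)/def2-SVP. The transition state is early in both paths. Each path has two new bonds to follow. C3-C4 has made 19% of its change in bond order at the transition state of the substituted carbon at unsubstituted carbon path, and C5-C7 has made 19% of its change in bond order. At the transition state of the substituted carbon at unsubstituted carbon path, C5-C7 and C3-C4 are about equally far along. Turn now to the crossed pairing. C3-C7 has made 18% of its change in bond order at the transition state of the substituted carbon at substituted carbon path, and C5-C4 has made 22% of its change in bond order. C5-C4 and C3-C7 are about equally far along at the transition state of the substituted carbon at substituted carbon path.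

Now set the two paths side by side. The substituted carbon at substituted carbon path is favoured over the substituted carbon at unsubstituted carbon path, of the paths computed, and the barrier in electronic energy above the separated molecules at ωB97M-V/def2-TZVP//B3LYP-D3(BJ)/def2-SVP in the gas phase of the substituted carbon at substituted carbon path lies 2.2 kcal/mol below that of the substituted carbon at unsubstituted carbon path.

What sets the two transition states apart? Start with the charges on the ends of the first partner. The two paths are about the same in the charge on C3 and the charge on C5, all at the transition state. The alkyne carbons are the next place to look. The calculation has a charge of -0.23 e on C4 at the transition state of the substituted carbon at unsubstituted carbon path and a charge of -0.08 e on C7. The crossed pairing has a charge of -0.25 e on C4 at the transition state of the substituted carbon at substituted carbon path and a charge of -0.06 e on C7.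

And the products? The reaction energy in electronic energy between the separate, relaxed molecules of the two sides at ωB97M-V/def2-TZVP//B3LYP-D3(BJ)/def2-SVP in the gas phase on the substituted carbon at unsubstituted carbon path, -97.8 kcal/mol, and that on the substituted carbon at substituted carbon path, -97.2 kcal/mol, are about the same. Last comes a second pair of barriers: the barrier in electronic energy above the separated molecules at B3LYP-D3(BJ)/def2-SVP in the gas phase on the substituted carbon at unsubstituted carbon path, 4.3 kcal/mol, is higher than that on the substituted carbon at substituted carbon path, 2.3 kcal/mol.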